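What bonds change in `C[C:9]#[N+:3][CH-:7]/[C:4](C1CC1)=[N:6]/C>>C[c:9]1[n:3][cH:7][c:4](C2CC2)[n:6]1C`, and how large is the barrier of this step? The step drawn here, read from left to right, is a ring closure of a C-imidoyl nitrile ylide to an imidazole.

One new bond has to be made, C9-N6, and three existing bonds change their order: C7-C4, C9-N3 and C4-N6. The reactant is an open chain of five reacting atoms in the sequence C9, N3, C7, C4, N6. C9 carries a methyl group and is joined to N3 by a triple bond. N3 bears the formal positive charge and has a single bond to C7. C7 bears one hydrogen and the formal negative charge, and a single bond joins it to C4. C4 carries a cyclopropyl group and is joined to N6 by a double bond. N6 carries a methyl group. C9 and N6 are the two ends of the chain, and in the reactant they are unbonded. The one ring of the reactant is the three-membered ring of the cyclopropyl group, which stands outside the chain of reacting atoms.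

In the product, the new bond C9-N6 closes a five-membered ring of C9, N3, C7, C4 and N6, and both formal charges are gone. In one Kekulé form of that ring, C7-C4 rises to a double bond, C9-N3 drops to a double bond, and C4-N6 drops to a single bond. N6 now has three single bonds, to C9, to C4 and to its methyl group, and N3 is a ring nitrogen with no substituent. C9 still bears its methyl group, C7 its hydrogen and C4 its cyclopropyl group.

B3LYP-D3(BJ)/def2-SVP for energies, geometries and harmonic frequencies alike, an ideal gas at 298.15 K and 1 atm; in this class one molecule passes through the saddle point, and barriers count from the reactant at its lowest located minimum. From electronic to Gibbs free energy a barrier adds three changes: zero-point energy, thermal enthalpy, and entropy times minus the temperature. A correction of +0.5 kcal/mol leads from 1.5 kcal/mol in electronic energy to 2.0 kcal/mol in free energy. By itself the entropy term is +1.1 kcal/mol: on one molecule's way to the saddle point, translation and nearly all rotation stay as they were. In the 43 reactions counted for this class the median correction is +0.7 kcal/mol, four in five from +0.2 kcal/mol to +1.1 kcal/mol; here it lies inside that range. Adding 0.7 kcal/mol to the electronic barrier of each of these reactions gave the one in free energy to within 0.5 kcal/mol in at least four cases in five: the margin to keep. Here: 2.2 kcal/mol by the sum, 2.0 kcal/mol by the calculation: 0.2 kcal/mol apart, inside the margin.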